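The ring compound `N#C[C:6]1=[CH:1]C[CH:7]=[CH:9]1` is a five-membered carbocycle with two double bonds, C1-C6 and C9-C7, joined through the single bond C6-C9. A cyano group sits on C6, next to the diene terminus C1; the other terminus, C7, carries only hydrogen, and one methylene carbon links C1 and C7. The alkyne `N#C[C:4]#[CH:5]` has its triple bond C5-C4 with a cyano group on C4 and a hydrogen on C5.

Which bonds must change to reach `N#C[C:6]1=[CH:9][C@@H:7]2C[C@H:1]1[CH:5]=[C:4]2C#N`? C1-C5 forms and C7-C4 forms. C1-C6 drops to a single bond, and so does C9-C7. C6-C9 rises to a double bond. C5-C4 remains as a double bond in the product. The cyano-bearing alkyne carbon C4 is thus joined to C7, the terminus away from the ring's own cyano group, and the methylene carbon becomes a bridge in the bicyclic product.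

What shape does the saddle point have? The reacting atoms C1, C6, C9, C7, C4 and C5 form a ring of six atoms there. The saddle point and the minima on both sides were optimised at B3LYP-D3(BJ)/def2-SVP in the gas phase; every other level named below is a single point on those structures.

How high is the barrier, and how does the number differ between the levels applied? A convention comes before any value: energies are given in electronic energy at B3LYP-D3(BJ)/def2-SVP in the gas phase, unless something else is named, and a barrier is counted from the separated molecules.

For the approach of the alkyne to the diene, keeping the structures of the saddle point and of the minima on both sides as B3LYP-D3(BJ)/def2-SVP gave them, the barrier in electronic energy above the separated molecules in the gas phase is 10.8 kcal/mol at B3LYP-D3(BJ)/def2-SVP, 14.1 kcal/mol at M06-2X/6-31G(d) and 17.0 kcal/mol at ωB97X-D/6-311+G(d,p).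

What does the addition give back once both new bonds are closed? At the level of the geometries the computed result is a reaction energy of -38.5 kcal/mol in electronic energy between the separate, relaxed molecules of the two sides at B3LYP-D3(BJ)/def2-SVP in the gas phase. The next single point yields a reaction energy of -42.0 kcal/mol in electronic energy between the separate, relaxed molecules of the two sides at M06-2X/6-31G(d)//B3LYP-D3(BJ)/def2-SVP in the gas phase. The remaining one has a reaction energy of -40.1 kcal/mol in electronic energy between the separate, relaxed molecules of the two sides at ωB97X-D/6-311+G(d,p)//B3LYP-D3(BJ)/def2-SVP in the gas phase.

How large is each shift of the barrier against the level of the geometries? For this saddle point, set against B3LYP-D3(BJ)/def2-SVP, M06-2X/6-31G(d)//B3LYP-D3(BJ)/def2-SVP raises the barrier, counted from the separated molecules, by 3.2 kcal/mol, both in electronic energy in the gas phase. In the same comparison, set against B3LYP-D3(BJ)/def2-SVP, ωB97X-D/6-311+G(d,p)//B3LYP-D3(BJ)/def2-SVP raises the barrier, counted from the separated molecules, by 6.2 kcal/mol, both in electronic energy in the gas phase.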